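Which bonds have to be made and broken in the step `[CH3:3][OH:9].C[C:2](C)=[N:6]c1ccc(C#N)cc1>>[CH2:3]=[O:9].C[CH:2](C)[NH:6]c1ccc(C#N)cc1`, what sits at the reacting atoms, and what barrier does the step have?

H3-C2 and H9-N6 have to be made, and H3-C3 and O9-H9 have to be broken. As drawn, from left to right, this step is an uncatalysed transfer of two hydrogens from an alcohol to an imine.

The alcohol is methanol, `[CH3:3][OH:9]`. Its C3 carries three hydrogens, H3 among them, and is joined to O9, which carries H9. Of the three hydrogens on C3, H3 is the one that moves in the equation as drawn; the other two stay on C3. The imine is `C[C:2](C)=[N:6]c1ccc(C#N)cc1`. Its C2 carries two methyl groups and is doubly bonded to N6, and the other substituent on N6 is a benzene ring. That ring has six carbons and bears a cyano group on the carbon opposite the one joined to nitrogen. Neither molecule carries a formal charge, and neither C2 nor N6 bears a hydrogen as drawn.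

The two hydrogens start on different atoms of methanol and end on the two atoms of the imine's double bond: H3 passes from C3 to C2, and H9 passes from O9 to N6. C3-O9 rises to a double bond, and C2-N6 drops to a single bond. The products are formaldehyde, `[CH2:3]=[O:9]`, and the secondary amine `C[CH:2](C)[NH:6]c1ccc(C#N)cc1`. C3 now bears two hydrogens and a double bond to O9, O9 bears no hydrogen, C2 bears the former H3 beside its two methyl groups, and N6 bears the former H9 beside C2 and the ring.

Counted from the separated molecules: electronic energies, gas phase, geometries from B3LYP-D3(BJ)/def2-SVP throughout. At B3LYP-D3(BJ)/def2-SVP this step's barrier is 19.7 kcal/mol, at B3LYP-D3(BJ)/def2-TZVP 26.4 kcal/mol: a move by +6.7 kcal/mol. That move has a median of +5.7 kcal/mol in its class (50 steps computed alike) and runs from +5.0 kcal/mol to +6.8 kcal/mol in eight of ten: this step lies inside that span. What to allow for on a next step of this class computed alike: 1.1 kcal/mol around the barrier at B3LYP-D3(BJ)/def2-SVP with the class's median added, as in eight of ten or more of these steps. For this step the sum is 25.4 kcal/mol and the barrier at B3LYP-D3(BJ)/def2-TZVP 26.4 kcal/mol: 1.0 kcal/mol apart, within the allowance; without the median added the miss is 6.7 kcal/mol; this step is itself among the 50 steps counted.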